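Put this step on the board and look at it the way the forecaster did, with the structures alone: `C[CH:1]=[N+:4]=[N-:8].COC[C:5]#[C:9]C>>COC[C:5]1=[C:9](C)[N:8]=[N:4][C@H:1]1C`. The forecaster reasoned that the diazo carbon C1 would be the nucleophilic end of the dipole. The step drawn here, read from left to right, is a 1,3-dipolar cycloaddition of a diazo compound to an alkyne. Partner A is `C[CH:1]=[N+:4]=[N-:8]`, which bears C1, N4 and N8, and partner B is `C[C:9]#[C:5]COC`, which bears C5 and C9.

What can you read off the drawing for yourself? Two bonds form, C1-C5 and N8-C9. C5 carries the methoxymethyl group, and C9 carries a methyl group. C1 carries a methyl group as well. The product has a five-membered ring.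

How high should the barrier be? The forecaster judged partner B to be nearly unbiased between its two ends. It assumed that neither partner was strongly activated. It expected a moderate frontier-orbital match between them. It expected a price for distortion as well, since both alkyne termini should bend on the way up. The forecaster inferred a number for the barrier from these thoughts.

And the lengths? The forecaster reasoned that the nucleophilic carbon should lead the attack. It expected C1-C5 to be the shorter of the two forming bonds at the transition state, and it guessed a distance for each.

What should the transition state look like? The forecaster pictured both forming bonds still well beyond their final lengths. It pictured partner B as only partly bent. The forecaster concluded that the transition state would be early.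

Now bring in the calculation. The path runs in one stage. Take the carbon-carbon contact: the optimised structure shows a C1-C5 distance of 2.27 Å at the transition state, and the forecast of 2.20 Å for C1-C5 was 0.07 Å too short, which counts as a hit. For the nitrogen-carbon contact you read an N8-C9 distance of 2.34 Å. The forecast of 2.45 Å for N8-C9 was 0.11 Å too long, which counts as a hit. Compare the closed ring, with a C1-C5 distance of 1.50 Å at the product end of the path and an N8-C9 distance of 1.44 Å.

How far have the bonds come? You need one definition for that: by bond order is meant the Wiberg bond order in the IAO basis, by charge the IAO charge, at B3LYP-D3(BJ)/def2-SVP. The bond order of C1-C5 at the transition state, 0.28, and that of N8-C9, 0.24, are about the same. Inside the partners the computed structure has C5-C9 with a bond order of 2.50 at the transition state, N4-N8 with a bond order of 2.28 and C1-N4 with a bond order of 1.31. What about charge? Partner A has given up 0.10 e of charge at the transition state, and partner B has taken up 0.10 e of charge at the transition state. Now put the forming bonds on a scale: C1-C5 has made 28% of its change in bond order at the transition state, and N8-C9 has made 22% of its change in bond order. On average the two forming bonds stand at 25% of their change in bond order, with a synchronicity of 0.88 at the transition state. Where does the structure stand on the path? The blind forecast that the transition state would be early holds: this is an early transition state.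

That leaves the energy. What follows is free energy (harmonic, 1 M) at ωB97M-V/def2-TZVP on geometries from B3LYP-D3(BJ)/def2-SVP in the gas phase wherever nothing else is named, with each barrier counted from the complex of the two partners. For the whole step the calculation gives a -47.6 kcal/mol reaction energy in free energy (harmonic, 1 M) between the minima at the two ends of the path at ωB97M-V/def2-TZVP//B3LYP-D3(BJ)/def2-SVP in the gas phase. And the climb itself? Keeping the structures of the saddle point and of the minima on both sides as B3LYP-D3(BJ)/def2-SVP gave them, the barrier in free energy (harmonic, 1 M) above the complex of the two partners in the gas phase is 20.7 kcal/mol at B3LYP-D3(BJ)/def2-SVP, 19.3 kcal/mol at B3LYP-D3(BJ)/6-31G(d), 21.3 kcal/mol at B3LYP-D3(BJ)/def2-TZVP, 23.0 kcal/mol at ωB97X-D/def2-SVP and 21.5 kcal/mol at ωB97M-V/def2-TZVP. The blind forecast of 24.0 kcal/mol for the barrier in free energy (harmonic, 1 M) above the complex of the two partners at ωB97M-V/def2-TZVP//B3LYP-D3(BJ)/def2-SVP in the gas phase was 2.5 kcal/mol too high.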